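How high is the barrier for the rearrangement of `[CH:6]#[C:9][CH2:3][O:8][C:5](=[CH2:1])C(C)(C)C` into `C=C=CCC(=O)C(C)(C)C`, and what does its transition state look like?

The forecaster could see the two structures, the bonds that change, the level and the medium, and it could see no number of the calculation. In the drawn reactant, O8 links C5 to the methylene carbon C3. C5 carries the tert-butyl group and a double bond to the methylene end C1. C3 is joined to the alkyne carbon C9, and the terminal alkyne carbon is C6. The reacting atoms C1, C5, O8, C3, C9 and C6 form a ring of six atoms at the transition state. C1-C6 forms and O8-C3 breaks. C5-O8 rises to a double bond and C1-C5 drops to a single bond. C3-C9 rises to a double bond, while C9-C6 goes from a triple to a double bond.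

The forecaster reasoned that the alkyne would have to bend out of linearity to reach the allene geometry. It reasoned that the unactivated terminal alkyne would give the forming bond at C6 no special stabilisation. It expected no help from a solvent or a substituent. The barrier should therefore lie in the upper part of the range for rearrangements of this type. The forecaster pictured O8-C3 as stretched beyond its reactant value and still short of broken. It pictured C1-C6 as a long forming bond. The forecaster thought that breaking at O8-C3 would run somewhat ahead of making at C1-C6. It reasoned that the energy released on the way to the ketone and allene would pull the saddle toward the reactant side. It concluded that the transition state would be central.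

Now the calculation. What follows is electronic energy at ωB97M-V/def2-TZVP on geometries from B3LYP-D3(BJ)/def2-SVP in the gas phase wherever nothing else is named, with each barrier counted from the minimum at the reactant end of the path. The path runs in one stage. The calculation gives a barrier in electronic energy above the minimum at the reactant end of the path at ωB97M-V/def2-TZVP//B3LYP-D3(BJ)/def2-SVP in the gas phase that comes to 30.8 kcal/mol. The blind forecast of 30.0 kcal/mol for the barrier in electronic energy above the minimum at the reactant end of the path at ωB97M-V/def2-TZVP//B3LYP-D3(BJ)/def2-SVP in the gas phase came out 0.8 kcal/mol too low, which counts as a hit. The step as a whole comes to a reaction energy of -23.3 kcal/mol in electronic energy between the minima at the two ends of the path at ωB97M-V/def2-TZVP//B3LYP-D3(BJ)/def2-SVP in the gas phase.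

Next, the geometry of the two bonds that form and break. The starting structure has an O8-C3 distance of 1.41 Å at the reactant end of the path. The saddle point has an O8-C3 distance of 1.68 Å at the transition state, and the forecast of 1.90 Å for O8-C3 came out 0.22 Å too long. For the forming bond, the optimised structure has a C1-C6 distance of 2.08 Å. The forecast of 2.20 Å for C1-C6 came out 0.12 Å too long, which counts as a hit. The product structure has a C1-C6 distance of 1.52 Å at the product end of the path.

How far have the bonds come at the saddle point? Charges are IAO charges and bond orders are Wiberg bond orders in the IAO basis, at B3LYP-D3(BJ)/def2-SVP. Around C5 the ring shows C5-O8 with a bond order of 1.28 at the transition state and C1-C5 with a bond order of 1.46. Around C9 it shows C3-C9 with a bond order of 1.30 and C9-C6 with a bond order of 2.40. On oxygen the calculation has a charge of -0.33 e on O8 at the reactant end of the path and a charge of -0.39 e on O8 at the transition state. On the methylene end there is a charge of -0.41 e on C1 at the reactant end of the path and a charge of -0.32 e on C1 at the transition state. The two bonds that form and break show C1-C6 with a bond order of 0.41 and O8-C3 with a bond order of 0.62. C1-C6 has covered 41% of the way to its product bond order, and O8-C3 has covered 34% of the way to its product bond order. By this measure, the forecast that breaking would run somewhat ahead of making does not hold. The two forming and breaking bonds have made 37% of their change in bond order on average, with a synchronicity of 0.92 at the transition state. The blind forecast that the transition state would be central does not hold: the transition state is early.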